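A: Look at this step: `CCc1c([C:1](CC)=[O:4])nnc2c(Br)cnn12.[RuH:5]<-1<-2<-3<-4<-5<-6(<-[cH]7[c]6([cH]5[c]2([cH]3[c]47C)C)C)[N](CC[NH2:6]1)S(=O)(=O)c1ccc(cc1)C>>CCc1c([C@@H:1](CC)[OH:4])nnc2c(Br)cnn12.[Ru:5]<-1<-2<-3<-4<-56(<-[c]7(C)[cH]1[c]2(C)[cH]3[c]4([cH]75)C)[N](S(=O)(c1ccc(cc1)C)=O)CC[NH:6]6`. In the drawing C1-H5 and O4-H6 form while Ru5-H5 and N6-H6 break.

B: What happens here is a transfer of two hydrogens, one from ruthenium and one from nitrogen, to a carbonyl group. What sits on the metal?

A: The ligands on Ru5 at the start include mesitylene and a tosylated ethylenediamine. Arrows in the drawing mark ligand atoms that lend electrons to the metal, and arrows from neighbouring carbons stand together for one side-on hold. The sulfonamide nitrogen and N6 both sit on Ru5, and the tosyl group hangs on the sulfonamide nitrogen.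

B: OrbMol v2 (a neural network potential) gave both geometries and energies. How do the partners lie?

A: The two molecules form a single complex at the start and at the end. In the arrangement computed, the aromatic ring on C1 faces the ring ligand of Ru5.

B: This is a single step of the cycle, from a complex treated as already formed. Carbon C1 is a ketone carbon that carries an ethyl group and a fused aromatic ring system of carbon and nitrogen, and that ring system holds a bromine and another ethyl group.

A: What did the forecast say about this ketone?

B: The forecaster saw the structures, the type of step, the method and a remark on the start, and no number. The forecaster reasoned that the electron-rich ring ligand and the anionic sulfonamide nitrogen made H5 strongly hydridic, while the metal and the pull of the tosyl group acidified H6. It judged the pair well matched for the carbonyl, with H5 going to C1 and H6 to O4 through a cyclic arrangement that needed no vacant site on the metal. It reasoned that the electron-poor, brominated ring made the carbonyl unusually electrophilic, which should lower the barrier and bring the saddle point earlier than for a simple aryl ketone. It judged the strain from the ethyl groups modest and expected a stabilising contact between the electron-poor ring and the hydrogens of the methylated arene to offset part of the crowding. It noted that the climb began from a bound minimum, with N6-H6 already held to O4, and reasoned that a proton following the hydride closely kept the charge separation small in the gas phase. It expected a low barrier and a concerted, asynchronous transfer with the hydride leading, C1-H5 still well stretched and Ru5-H5 only a little lengthened.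

A: Now the computed step. OrbMol v2 approximates ωB97M-V/def2-TZVPD; a small network trained at this level on similar steps corrected its electronic energies. What is the barrier?

B: Counting starts at the starting minimum, in gas-phase electronic energy. The step climbs a 14.6 kcal/mol barrier. The barrier starts from one conformer and arrangement of the partners, and a lower one may exist.

A: On the barrier the forecaster named 7.0 kcal/mol, which is 7.6 kcal/mol too low. Zero-point energy is missing from the electronic energies, and a hydrogen moves in this step. Where does the step end?

B: The end lies at -0.3 kcal/mol against the start, which counts as level.

A: What does the top of the barrier look like for the hydride?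

B: C1-H5 is 1.25 Å at the top of the barrier. The guess of 1.55 Å for C1-H5 in the transition structure was 0.30 Å too long. Ru5-H5 is 1.93 Å at the top of the barrier. On Ru5-H5 at the transition state the forecaster named 1.70 Å, which is 0.23 Å too short. The angle Ru5-H5-C1 is 150° at the top of the barrier.

A: And for the proton?

B: N6-H6 is 1.09 Å at the top of the barrier. At the top of the barrier O4-H6 stands at 1.48 Å. At the top of the barrier the angle N6-H6-O4 comes to 164°. The hydride still bridges metal and carbon at the transition state, nearer to carbon, while the proton is on the move.

A: What of the remaining bonds there?

B: O4-C1 comes to 1.31 Å at the top of the barrier. At the top of the barrier Ru5-N6 measures 2.11 Å.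

A: What about the rest of the path?

B: No bond lengths are given for the start and the end, as too few were checked. The path runs through to the alcohol, and it is less sure that no ion pair, with the hydride alone moved, lies on the way behind a saddle point of its own.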